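Start with the diene `[CH2:8]=[C:5](C)[C:1](=[CH2:3])F`. Fluorine sits on C1 and a methyl group on C5, the two inner carbons, while C3 and C8 are bare methylene ends. The aldehyde `[O:7]=[CH:9]Cc1cccc(Cl)c1` has its carbonyl carbon C9 bonded to O7, to one hydrogen and to a benzyl group that carries a chlorine on its ring. The step as drawn: `C[C:5](=[CH2:8])[C:1](F)=[CH2:3].Clc1cccc(C[CH:9]=[O:7])c1>>C[C:5]1=[C:1](F)[CH2:3][C@H:9](Cc2cccc(Cl)c2)[O:7][CH2:8]1`. Two bonds form, C3-C9 and C8-O7, and a six-membered ring closes. C1-C5 rises to a double bond, and C1-C3, C5-C8 and C9-O7 drop to single bonds.

As drawn, from left to right, this step is a hetero-Diels-Alder reaction of a diene with a heterodienophile.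

The forecaster reasoned that fluorine and methyl on the inner carbons would not strongly activate this diene. It argued that a simple aldehyde with no Lewis acid should be a poor partner, because its oxygen end would be a weak acceptor and the orbital gap to the diene would be large. The barrier was expected to stand clearly above that of a carbon-carbon partner. The forecaster thought that the step should still run substantially downhill, since two pi bonds would be traded for two sigma bonds and one of them would be a strong carbon-oxygen bond. It reasoned that an aldehyde would release less energy than an all-carbon case.

For everything that comes next, the level is ωB97M-V/def2-TZVP//B3LYP-D3(BJ)/def2-SVP in the gas phase, the energies are given in electronic energy and a barrier is counted from the separated molecules, unless something else is named. The endo path, with its ring of six reacting atoms, has a barrier that comes to 22.6 kcal/mol in electronic energy above the separated molecules at ωB97M-V/def2-TZVP//B3LYP-D3(BJ)/def2-SVP in the gas phase. The blind forecast of 29.0 kcal/mol for the barrier in electronic energy above the separated molecules at ωB97M-V/def2-TZVP//B3LYP-D3(BJ)/def2-SVP in the gas phase came out 6.4 kcal/mol too high.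

Now the kind of energy. Zero-point energy is the vibrational energy that a molecule keeps even at absolute zero. With that term included, the step has a barrier that comes to 24.6 kcal/mol in electronic energy with zero-point energy above the separated molecules at ωB97M-V/def2-TZVP//B3LYP-D3(BJ)/def2-SVP in the gas phase. Enthalpy brings a barrier that comes to 23.7 kcal/mol in enthalpy above the separated molecules at ωB97M-V/def2-TZVP//B3LYP-D3(BJ)/def2-SVP in the gas phase. The free-energy picture opens with a barrier that comes to 39.6 kcal/mol in free energy (harmonic, 1 atm) above the separated molecules at ωB97M-V/def2-TZVP//B3LYP-D3(BJ)/def2-SVP in the gas phase. The Grimme treatment of the low modes leads to a barrier that comes to 39.7 kcal/mol in free energy (low modes after Grimme, 1 atm) above the separated molecules at ωB97M-V/def2-TZVP//B3LYP-D3(BJ)/def2-SVP in the gas phase. The change of standard state gives a barrier that comes to 37.7 kcal/mol in free energy (harmonic, 1 M) above the separated molecules at ωB97M-V/def2-TZVP//B3LYP-D3(BJ)/def2-SVP in the gas phase. With both changes the calculation has a barrier that comes to 37.8 kcal/mol in free energy (low modes after Grimme, 1 M) above the separated molecules at ωB97M-V/def2-TZVP//B3LYP-D3(BJ)/def2-SVP in the gas phase.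

All of these count from the separated molecules. The second starting point is the complex that the partners form. From there the calculation has a barrier that comes to 25.7 kcal/mol in electronic energy above the complex of the two partners at ωB97M-V/def2-TZVP//B3LYP-D3(BJ)/def2-SVP in the gas phase. The free-energy count shows a barrier that comes to 30.1 kcal/mol in free energy (harmonic, 1 atm) above the complex of the two partners at ωB97M-V/def2-TZVP//B3LYP-D3(BJ)/def2-SVP in the gas phase.

The distance between the two zeros comes next. Counted from the complex of the two partners the barrier in electronic energy at B3LYP-D3(BJ)/def2-SVP in the gas phase is 6.8 kcal/mol higher than counted from the separated molecules. The depth of the complex is no sharp number here: in a double-zeta basis close partners borrow each other's basis functions, and that lowers both the complex and the transition state by a few kcal/mol against the separated molecules.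

Last comes where the step leads. The step has a reaction energy of -22.9 kcal/mol in electronic energy between the minima at the two ends of the path at ωB97M-V/def2-TZVP//B3LYP-D3(BJ)/def2-SVP in the gas phase. The geometry method shows a reaction energy of -21.3 kcal/mol in electronic energy between the minima at the two ends of the path at B3LYP-D3(BJ)/def2-SVP in the gas phase. The step also has a reaction energy of -29.3 kcal/mol in electronic energy between the separate, relaxed molecules of the two sides at ωB97M-V/def2-TZVP//B3LYP-D3(BJ)/def2-SVP in the gas phase. The blind forecast of -22.0 kcal/mol for the reaction energy in electronic energy between the separate, relaxed molecules of the two sides at ωB97M-V/def2-TZVP//B3LYP-D3(BJ)/def2-SVP in the gas phase came out 7.3 kcal/mol too high.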